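`COC(=O)[C:5]1=[C:7](c2ccccc2F)[N:4](C)[C:6](=[O:1])[C:8]1=[O:10]>>COC(=O)[C:5](/[C:7](c1ccccc1F)=[N:4]/C)=[C:8]=[O:10].[C-:6]#[O+:1]`

`COC(=O)[C:5]1=[C:7](c2ccco2)[N:4](C)[C:6](=[O:1])[C:8]1=[O:10]>>COC(=O)[C:5](/[C:7](c1ccco1)=[N:4]/C)=[C:8]=[O:10].[C-:6]#[O+:1]`

The two reactions shown share their class: either one, taken from left to right as drawn, is a loss of carbon monoxide from a pyrrole-2,3-dione to an imidoylketene.

One swap, on C7: the 2-fluorophenyl member carries a 2-fluorophenyl ring there, the 2-furyl member a 2-furyl ring. Left-hand side of each member: a single molecule, a five-membered ring of four carbons and one nitrogen. Round that ring by label: C5, C7, N4, C6, C8, with a double bond C5-C7, a methyl group on N4, a methyl ester on C5, and carbonyl oxygens O1 on C6 and O10 on C8. Right-hand side of each member: two molecules, carbon monoxide made of C6 and O1, and the open-chain imidoylketene with the chain N4, C7, C5, C8, O10. Two bonds are gone on the right, N4-C6 and C6-C8, and no pair of atoms is bonded there that was unbonded on the left. Among the atoms still joined, N4-C7 rises to a double bond, C8-C5 rises to a double bond, C6-O1 rises to a triple bond, and C5-C7 drops to a single bond. On the right, C8 has double bonds to C5 and to O10, and C6 bears a formal negative charge, O1 a formal positive one. The changed group sits on C7 on both sides, directly on an atom whose bonds change. On the left, C7 is next to N4, one end of the broken N4-C6; on the right, C7 is the carbon of the carbon-nitrogen double bond, next to C5.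

Neither the kind of energy nor the level changes: each number is an electronic reaction energy at B3LYP-D3(BJ)/def2-SVP; a reaction energy is, for both members, the difference between the separate, relaxed molecules of the two sides, left-hand side subtracted from right-hand side; in the solvent model no structure is relaxed again: reactants and products stand as optimised in the gas phase; two reaction energies within 1.0 kcal/mol of each other are too close to call; otherwise the more negative one is named as the lower.

In the gas phase, 39.1 kcal/mol is computed as the reaction energy of the 2-fluorophenyl member, 43.2 kcal/mol as that of the 2-furyl member: a difference of 4.1 kcal/mol, and the 2-fluorophenyl member lies lower.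

The 2-fluorophenyl member has a reaction energy of 42.2 kcal/mol in a conductor-like polarizable continuum model of toluene, the 2-furyl member one of 45.2 kcal/mol: the 2-fluorophenyl member is lower in reaction energy by 3.0 kcal/mol.

The difference, the 2-furyl member's reaction energy less the 2-fluorophenyl member's, is what a formal exchange would cost or give: the 2-furyl member's reaction forwards together with the 2-fluorophenyl member's backwards.

On going from the gas phase to the conductor-like model of toluene the reaction energy of the 2-fluorophenyl member shifts by +3.1 kcal/mol, the one of the 2-furyl member by +2.0 kcal/mol; that takes the difference from +4.1 kcal/mol to +3.0 kcal/mol: a change of 1.1 kcal/mol.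

For this class the count runs over 252 pairs, which draw on 158 reactions: the median sizes are 2.4 kcal/mol for the shift of a reaction energy and 0.4 kcal/mol for the change of a difference; in eight pairs out of ten the change stays at 0.8 kcal/mol or less; ranking is possible in the gas phase for 196 pairs: in the conductor-like model of toluene the ranking comes out the same in 182, opposite in none, too close to call in 14; the pairs counted for the class include this pair.

In the case of one more pair from this class, the difference in the gas phase is kept as the estimate in the conductor-like model of toluene, with 0.8 kcal/mol either way covering eight cases out of ten; in 182 of the 196 ranked pairs the lower member stays the same; single reaction energies are shifted at least twice as much, 2.4 kcal/mol against 0.4 kcal/mol in the median; the 0.8 kcal/mol reflects how the differences scatter, not how accurate the continuum model is.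

The rule, applied to this pair, misses by 1.1 kcal/mol, outside the 0.8 kcal/mol allowed; in the gas phase as in the conductor-like model of toluene, the lower reaction energy belongs to the 2-fluorophenyl member.

How often such an estimate holds was counted on some computed cases of the class; for further cases it may hold less often.

On the same geometries the more reliable ωB97M-V/def2-TZVP gives gas-phase reaction energies of +28.4 kcal/mol for the 2-fluorophenyl member and +29.6 kcal/mol for the 2-furyl member. In toluene, by the same solvent shifts as above, they become +31.5 kcal/mol for the 2-fluorophenyl member and +31.6 kcal/mol for the 2-furyl member, so there the two reaction energies are too close to rank.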